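Question: in the step `C[C:2](=[C:3](O)O)[C@@H:8](C)[NH2:9]>>C/[C:2]([C:3](O)(O)[NH2:9])=[CH:8]/C`, how high is the barrier, how long are the two changing bonds to nitrogen at the saddle point, and where along the path does the transition state lie?

The forecaster could see the two drawn structures, the bonds that change, and the method and medium asked for; no energy, length or charge from the calculation was available to it. The drawn structures say this. In the reactant `C[C:2](=[C:3](O)O)[C@@H:8](C)[NH2:9]` the amino nitrogen N9 is bonded to C8, a carbon that also carries a methyl group and a hydrogen. C8 is joined to C2, which bears a methyl group and is doubly bonded to C3, and C3 carries two hydroxyl groups. In the product `C/[CH:8]=[C:2](/C)[C:3]([NH2:9])(O)O` the nitrogen is attached to C3. C3-N9 forms and C8-N9 breaks. C3-C2 drops to a single bond, and C8-C2 rises to a double bond. The reacting atoms C2, C3, C8 and N9 make up a ring of four atoms at the transition state.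

From these structures the forecaster reasoned that a shift of the amino group across the three carbons would have no easy route. It reasoned that the nitrogen could not keep good overlap with both end carbons at once while the double bond moves, and that the small ring would add to the cost. The forecaster thought that the two hydroxyl groups would leave C3 a poor partner for the nitrogen lone pair. It thought also that the methyl groups and the hydrogen on C2 and C8 would stabilise nothing in the bridging arrangement. A high barrier was therefore expected. For the geometry, the forecaster mistakenly judged the two ends of the carbon frame to be chemically alike (in fact C3 carries two hydroxyl groups, and C8 a methyl group and a hydrogen) and expected the reaction to be close to thermoneutral. The two partial bonds should then be of nearly equal, stretched length, with the forming bond expected to be the slightly longer one, and the transition state should be central.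

Now the computed geometry, beginning with the new bond. The optimised saddle point has C3-N9 measuring 1.61 Å at the transition state, and the same bond ends as C3-N9 measuring 1.45 Å at the product end of the path. On this distance, the blind forecast of 2.05 Å for C3-N9 at the transition state is 0.44 Å longer than the calculated value. The bond to C8 starts as C8-N9 measuring 1.47 Å at the reactant end of the path, and the saddle point shows C8-N9 measuring 1.78 Å at the transition state. The forecast of 2.00 Å for C8-N9 is 0.22 Å longer than the calculated value. The guess that the forming bond would be the slightly longer one does not hold: it is the shorter of the two.

The energies need a convention: barriers are counted from the minimum at the reactant end of the path; unless something else is named they are given in electronic energy, in the gas phase, at ωB97M-V/def2-TZVP//B3LYP-D3(BJ)/def2-SVP. Between the two minima the calculation finds a -8.1 kcal/mol reaction energy in electronic energy between the minima at the two ends of the path at ωB97M-V/def2-TZVP//B3LYP-D3(BJ)/def2-SVP in the gas phase. At this level the reaction is more downhill than the forecaster's guess of close to thermoneutral. Two other functionals were applied to the same geometries. One yields a barrier in electronic energy above the minimum at the reactant end of the path at B3LYP-D3(BJ)/def2-SVP in the gas phase that comes to 65.6 kcal/mol. The other yields a barrier in electronic energy above the minimum at the reactant end of the path at M06-2X/def2-TZVP//B3LYP-D3(BJ)/def2-SVP in the gas phase that comes to 68.1 kcal/mol. The reference value is a barrier in electronic energy above the minimum at the reactant end of the path at ωB97M-V/def2-TZVP//B3LYP-D3(BJ)/def2-SVP in the gas phase that comes to 65.5 kcal/mol. As for the height of the climb, the blind forecast of 45.0 kcal/mol for the barrier in electronic energy above the minimum at the reactant end of the path at ωB97M-V/def2-TZVP//B3LYP-D3(BJ)/def2-SVP in the gas phase lies 20.5 kcal/mol under the calculated value.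

What remains is the place of the transition state on the path, which is read from the bond orders; charges are IAO charges and bond orders are Wiberg bond orders in the IAO basis, at B3LYP-D3(BJ)/def2-SVP. In these terms C3-N9 stands at 78% of its change in bond order at the transition state, whereas C8-N9 stands at 39% of its change in bond order. On average the two forming and breaking bonds stand at 58% of their change in bond order. Regarding the position, the blind forecast that the transition state would be central holds: this is a central transition state.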